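Take a look at the reaction as drawn for the trifluoroacetyl member: `C/[N:1]=[N+:8](\C)[N-:6]C(=O)C(F)(F)F.C[C:3]#[C:2]CC#N>>C[N:1]1[N:8](C)[N:6](C(=O)C(F)(F)F)[C:3](C)=[C:2]1CC#N`. Read it from the left, and you see one molecule built on a chain of three nitrogens, N1, N8 and N6, with a positive formal charge on N8 and a negative one on N6. N1 and N8 each carry a methyl group, and N6 carries the trifluoroacetyl group. The partner, `C[C:3]#[C:2]CC#N`, has its triple bond between C2 and C3. C3 carries a methyl group, and C2 carries a methylene group with a cyano group on it. What must happen? N1-C2 forms, N6-C3 forms, and a ring closes through N1, N8, N6, C3 and C2.

Now the one change. In the acetyl member, `C/[N:1]=[N+:8](\C)[N-:6]C(C)=O`, three hydrogen atoms stand where the three fluorine atoms stood, and the rest of the drawing stays as it was. Where does the varied group sit? It stands directly on N6, an atom that gains a bond in this step. So you have three questions. What happens to the barrier? What happens to N6-C3, the bond at the changed atom? And what happens to N1-C2, at the other end of the nitrogen chain?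

Before any energy, the convention: energies are given in electronic energy at ωB97M-V/def2-TZVP//B3LYP-D3(BJ)/def2-SVP in the gas phase, unless something else is named, and a barrier is counted from the separated molecules. On the barrier itself, from the trifluoroacetyl member to the acetyl member the barrier in electronic energy above the separated molecules at ωB97M-V/def2-TZVP//B3LYP-D3(BJ)/def2-SVP in the gas phase goes down by 1.3 kcal/mol, from 11.5 kcal/mol to 10.2 kcal/mol.

Turn now to the transition states, where the reacting atoms form a ring of five atoms in each member. One word of language here: by bond order is meant the Wiberg bond order in the IAO basis, at B3LYP-D3(BJ)/def2-SVP. Start at the changed atom, with N6-C3. The two members are about the same in the N6-C3 distance, the share of its change in bond order that N1-C2 has made and the share of its change in bond order that N6-C3 has made, all at the transition state. Next comes the bond at the other end. How long is N1-C2 in each member? N1-C2 at the transition state of the acetyl member, 2.18 Å, is longer than that bond at the transition state of the trifluoroacetyl member, 2.13 Å.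

Which of the two new bonds has come further within each member? Take the trifluoroacetyl member: N6-C3 at the transition state of the trifluoroacetyl member, 2.18 Å, is longer than N1-C2, 2.13 Å. By bond order, N1-C2 and N6-C3 are about equally far along at the transition state of the trifluoroacetyl member. Now take the acetyl member: N1-C2 at the transition state of the acetyl member, 2.18 Å, and N6-C3, 2.19 Å, are about the same. Its progress reads like this: at the transition state of the acetyl member, N1-C2 and N6-C3 are about equally far along.

How far along the path do these saddle points stand? The transition state is early in both members.

Where does the step end, once the ring is closed? For the two products, the reaction energy in electronic energy between the separate, relaxed molecules of the two sides at ωB97M-V/def2-TZVP//B3LYP-D3(BJ)/def2-SVP in the gas phase for the acetyl member, -66.1 kcal/mol, is lower than that for the trifluoroacetyl member, -62.8 kcal/mol.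

One last look at the barriers: the barrier in electronic energy above the separated molecules at B3LYP-D3(BJ)/def2-SVP in the gas phase for the trifluoroacetyl member, 4.6 kcal/mol, and that for the acetyl member, 3.8 kcal/mol, are about the same.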